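How do I read this step from its structures, and what can its numbers tell me about a further step of its class?

Good question, so let us take the drawing slowly, beginning with the groups at the reacting atoms: `COC(=O)c1ccc([C:3]#[N+:5][N-:6][C:4](OC)=[O:8])cc1>>COC(=O)c1ccc(-[c:3]2[o:8][c:4](OC)[n:6][n:5]2)cc1`. C3 carries a benzene ring, and that ring has a methyl ester group at the para position. C4 carries a methoxy group and is double-bonded to O8.

The step drawn here, read from left to right, is a ring closure of an N-acyl nitrile imine to a 1,3,4-oxadiazole. The ring closes through the carbonyl oxygen of the alkoxycarbonyl group on nitrogen, not through that group's alkoxy oxygen.

Now look at each side in turn. The reactant is an open chain in which C3 is triply bonded to N5, N5 is joined to N6, and N6 is joined to C4. N5 bears a formal positive charge and N6 a formal negative charge, and the molecule as a whole is neutral. The product is a neutral molecule with a five-membered ring made of two carbons, two nitrogens and one oxygen, and it is drawn with no formal charges.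

Between these two sides, one new bond appears: C3-O8 forms, and no bond is gone. The other differences are differences of bond order. With the ring of the product drawn with localised double bonds, C3-N5 is a double bond, down from the triple bond of the reactant. N6-C4 rises to a double bond, and C4-O8 drops to a single bond. C3 has two neighbours in the reactant and three in the product. O8 has one neighbour in the reactant and two in the product, where it stands between C3 and C4.

The geometries come from B3LYP-D3(BJ)/def2-SVP and stay the same at both levels; by reaction energy is meant the difference between the reactant and the product, each at its lowest located minimum; all energies are electronic energies in the gas phase.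

This step's reaction energy is -21.2 kcal/mol at B3LYP/def2-SVP and -22.2 kcal/mol at B3LYP-D3(BJ)/def2-SVP; that is a shift of -1.0 kcal/mol.

Over 134 counted steps of this class, the shift has a median of -0.9 kcal/mol, eight of ten from -1.0 kcal/mol to -0.5 kcal/mol; this step, one of those counted, lies at the lower end of that span.

Given a further step of the class, its reaction energy at B3LYP/def2-SVP less 0.9 kcal/mol stands for the one at B3LYP-D3(BJ)/def2-SVP, give or take 0.4 kcal/mol, that span's farthest reach from its median; such a margin covers the move from one level to the other and says nothing of the error left at the second.

On this step: -21.2 kcal/mol less 0.9 kcal/mol gives -22.1 kcal/mol; the calculation at B3LYP-D3(BJ)/def2-SVP has -22.2 kcal/mol; the two values lie 0.1 kcal/mol apart, inside the margin. On the same geometries the more reliable ωB97M-V/def2-TZVP gives this step a reaction energy of -31.2 kcal/mol.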